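The forecaster could see the structures, the bonds that change, the level of theory and the medium, and it could see no number of the calculation. The step as drawn is `c1ccc(-[c:8]2[n:7][n:10][cH:2][n:3][n:4]2)nc1.C[C:11]#[CH:5]>>C[C:11]1=[CH:5][C@H:2]2[N:10]=[N:7][C@:8]1(c1ccccn1)[N:4]=[N:3]2`.

The step drawn here, read from left to right, is a Diels-Alder reaction of an azine with an alkyne.

Partner A is `c1ccc(-[c:8]2[n:7][n:10][cH:2][n:3][n:4]2)nc1`, which bears C2, N3, N4, N7, C8 and N10, and partner B is `[CH:5]#[C:11]C`, which bears C5 and C11.

What do the drawn structures offer? The ring of partner A has six atoms. It runs from C8 through N7, N10, C2, N3 and N4 and back to C8. C8 bears the pyridine ring and C2 bears a hydrogen. In partner B, C11 bears the methyl group and C5 bears a hydrogen. Two bonds form, C8-C11 and C2-C5, and they lay a bridge of two carbons across the ring. In the product as drawn, C11 and C5 are joined by a double bond, and each pair of nitrogens carries a double bond of its own.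

How high should the climb be? The forecaster reasoned that the ring would be electron-poor and the alkyne modestly electron-rich. It reasoned that the occupied orbital of the alkyne would donate into the empty orbital of the ring. The forecaster judged that an alkyne should react somewhat less readily than an alkene, and that this pairing should still keep the barrier from being high.

Which forming bond should stand shorter at the saddle point? The forecaster reasoned that the methyl group on C11 would make C5 the more nucleophilic end of the alkyne. It expected the unsubstituted C2 to be the more electrophilic ring terminus. The forecaster thought that the pyridyl group would conjugate with C8 and shield it. C2-C5 should therefore be the shorter of the two forming bonds, and C8-C11 should stay the longer.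

And the look of the transition state? Both distances should stay beyond bonded values, and both should stay inside van der Waals contact. The forecaster pictured the ring as only partly pyramidalized, and it pictured bond formation under way. The forecaster concluded that the transition state would be central.

Now to the calculation, and to the distances. The calculation finds a structure with a single imaginary frequency of 482i cm-1. Its optimised geometry has C8-C11 at 2.43 Å at the transition state. The forecast of 2.45 Å for C8-C11 was 0.02 Å too long, which counts as a hit. The same structure has C2-C5 at 2.01 Å. The forecast of 2.20 Å for C2-C5 was 0.19 Å too long. The product structure shows C8-C11 at 1.51 Å at the product end of the path and C2-C5 at 1.48 Å.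

The bond orders are of Wiberg's kind, in the IAO basis and the charges are IAO charges, at B3LYP-D3(BJ)/def2-SVP. How far have the two new bonds come at the saddle point? The computed structure has C8-C11 with a bond order of 0.22 at the transition state and C2-C5 with a bond order of 0.41. Within the ring, it has N4-N3 with a bond order of 1.58 and N7-N10 with a bond order of 1.61. In terms of progress, C8-C11 has made 22% of its change in bond order, and C2-C5 has made 39% of its change in bond order. On average the two forming bonds stand at 31% of their change in bond order. The blind forecast that the transition state would be central does not hold: the saddle point is early.

What remains is the energy. Unless something else is named, barriers are counted from the complex of the two partners and given in electronic energy, in the gas phase, at ωB97M-V/def2-TZVP//B3LYP-D3(BJ)/def2-SVP. Over the whole step, the calculation has a reaction energy that comes to -33.4 kcal/mol in electronic energy between the minima at the two ends of the path at ωB97M-V/def2-TZVP//B3LYP-D3(BJ)/def2-SVP in the gas phase. The cost of reshaping the partners comes next. The 17.9 kcal/mol of electronic energy to distort partner A, the 11.4 kcal/mol of electronic energy to distort partner B and the electronic interaction energy of -17.9 kcal/mol between them add up to the barrier of 11.4 kcal/mol in electronic energy above the separated molecules at B3LYP-D3(BJ)/def2-SVP in the gas phase. The climb from the complex comes out as a 22.9 kcal/mol barrier in electronic energy above the complex of the two partners at ωB97M-V/def2-TZVP//B3LYP-D3(BJ)/def2-SVP in the gas phase. The blind forecast of 19.0 kcal/mol for the barrier in electronic energy above the complex of the two partners at ωB97M-V/def2-TZVP//B3LYP-D3(BJ)/def2-SVP in the gas phase was 3.9 kcal/mol too low.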